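Note to self: start with what sits at the reacting atoms, read straight off the drawing of the reaction, `CC(C)/[CH:1]=[S+:5]/[O-:2].O=[N+]([O-])c1cccc([C:6]#[CH:4])c1>>CC(C)[C@@H:1]1[S:5][O:2][CH:4]=[C:6]1c1cccc([N+](=O)[O-])c1`. On the sulfur partner, C1 carries one hydrogen and an isopropyl group and is double-bonded to S5. The branching carbon of the isopropyl group is the direct neighbour of C1, with its two methyl groups one bond further out. S5 carries O2 and no other substituent, with the formal positive charge on S5 and the formal negative charge on O2. On the alkyne partner, C4 is the terminal carbon and carries one hydrogen. C6 is the internal carbon and carries the aryl ring directly. That ring is a phenyl ring with a nitro group meta to the alkyne, one ring carbon lying between the two substituted positions, so the nitro group is on the ring and off the reacting atoms themselves.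

As drawn, from left to right, this step is a 1,3-dipolar cycloaddition of a sulfine (a thiocarbonyl oxide) to an alkyne.

Now the account, atom by atom. Two new bonds form: C1-C6 joins the sulfine carbon to the aryl-bearing alkyne carbon, and O2-C4 joins the oxygen to the terminal alkyne carbon. C1-S5 drops to a single bond. C6-C4 drops to a double bond. The sulfur-oxygen link is drawn single on both sides, and the formal charges on S5 and O2 are gone in the product. Nothing leaves: every atom of both partners ends up in the one product.

Reading round the product from C1: C1 to S5, S5 to O2, O2 to C4, C4 to C6, and C6 back to C1, so a five-membered ring closes. C4 keeps its hydrogen and C6 keeps the aryl ring, with the double bond between these two carbons. C1 keeps its hydrogen and isopropyl group and is now a stereocentre, drawn as one configuration. The isopropyl group and the aryl ring end up on neighbouring ring atoms, C1 and C6. S5 has two ring neighbours, C1 and O2, and carries no substituent. At the saddle point the reacting atoms C1, C6, C4, O2 and S5 form a ring of five atoms.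

Energies are electronic, at B3LYP-D3(BJ)/def2-SVP in the gas phase, counted from the complex of the two partners; how far a bond has come means the share made of its change in Wiberg bond order between the path's two ends. The step has a barrier of 17.0 kcal/mol and a reaction energy of -59.1 kcal/mol. The saddle point in numbers: C1-C6 2.40 Å (bond order 0.26) and O2-C4 1.94 Å (bond order 0.41). 31%: so far, on the mean, the two forming bonds have come at the saddle point; over 405 steps of the class, computed alike, the median is 30%, and the middle eight tenths run from 28% to 31%: this step lies at the upper edge of that span, within a point of its end. Cut in two at their median reaction energy, -57.5 kcal/mol, these steps stand so: the more downhill half has its saddle points at a median of 29%, the other half at 30%: within a point of each other: in this class the two halves do not part; this step is of the more downhill half. Three classes, computed alike and ordered by their median reaction energies, each with that median and, behind it, the median of how far the bonds have come at its saddle points: this step's own class, 405 steps: -57.5 kcal/mol, 30%; 614 steps of the kind a hetero-Diels-Alder reaction of a diene with a heterodienophile: -15.4 kcal/mol, 43%; 509 steps of the kind a Cope rearrangement: -2.0 kcal/mol, 49%. A next step of this step's class has 2 points to allow for around the class's median: eight of ten or more of its steps keep within that. A basis as small as def2-SVP describes oxidised sulfur poorly. With the geometries unchanged, a better level, ωB97M-V/def2-TZVP, gives this step a barrier of 25.9 kcal/mol and a reaction energy of -48.0 kcal/mol. At ωB97M-V/def2-TZVP the median reaction energy for this step's class would be about -50 kcal/mol in place of -57.5 kcal/mol.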